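As drawn, `CC(=O)[CH:7]=[N+:6]=[N-:8]` carries an acetyl group on C7, the carbon end of the diazo unit, with N6 in the middle and N8 at the terminus. In `CS[CH:4]=[CH2:9]` the methylthio group sits on C4, and C9 is an unsubstituted methylene end. Two bonds must be made: C7-C9 forms and N8-C4 forms, so a ring of five atoms closes and the product is `CS[C@H:4]1[N:8]=[N:6][C@@H:7](C(C)=O)[CH2:9]1`. In the transition state considered, the acetyl carbonyl group is s-trans to the C7-N6 double bond.

From the structures alone, the forecaster reasoned that the sulfur lone pair should enrich the alkene and that the acetyl group should make the dipole an acceptor. It reasoned that the frontier orbitals would therefore pair reasonably, though it expected only moderate help from either substituent. The forecaster expected a barrier in the middle of the range for cycloadditions of this kind. For the reaction energy, the forecaster reasoned that two pi bonds would be traded for two sigma bonds, which should release much energy. It thought that the nitrogen-nitrogen double bond left in the ring would be weak and should limit that release.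

On conventions, barriers are counted from the separated molecules; unless something else is named they are given in electronic energy, in the gas phase, at ωB97M-V/def2-TZVP//B3LYP-D3(BJ)/def2-SVP. For the saddle point the calculation gives a barrier of 17.5 kcal/mol in electronic energy above the separated molecules at ωB97M-V/def2-TZVP//B3LYP-D3(BJ)/def2-SVP in the gas phase. On the height of the climb, the blind forecast of 14.0 kcal/mol for the barrier in electronic energy above the separated molecules at ωB97M-V/def2-TZVP//B3LYP-D3(BJ)/def2-SVP in the gas phase came out 3.5 kcal/mol too low. On the energy of the whole step, the blind forecast of -32.0 kcal/mol for the reaction energy in electronic energy between the separate, relaxed molecules of the two sides at ωB97M-V/def2-TZVP//B3LYP-D3(BJ)/def2-SVP in the gas phase came out 1.0 kcal/mol too high, which counts as a hit.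

The same saddle point carries other numbers once the kind of energy is changed. According to the calculation, going from electronic energy to electronic energy with zero-point energy raises the barrier by 1.7 kcal/mol. Next, going from electronic energy to enthalpy moves the barrier by 0.9 kcal/mol, which counts as about the same. With the thermal and entropic terms included, going from electronic energy to free energy (harmonic, 1 atm) raises the barrier by 14.9 kcal/mol. A free energy for a dissolved species refers each solute to a fixed molar concentration and not to the pressure of an ideal gas. In that standard state the calculation gives a barrier of 30.5 kcal/mol in free energy (harmonic, 1 M) above the separated molecules at ωB97M-V/def2-TZVP//B3LYP-D3(BJ)/def2-SVP in the gas phase. With the low modes treated after Grimme it gives a barrier of 30.9 kcal/mol in free energy (low modes after Grimme, 1 M) above the separated molecules at ωB97M-V/def2-TZVP//B3LYP-D3(BJ)/def2-SVP in the gas phase.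

The starting point of the count remains. The two partners can form a complex on the way to the saddle point, and from there the calculation gives a barrier of 22.4 kcal/mol in electronic energy above the complex of the two partners at ωB97M-V/def2-TZVP//B3LYP-D3(BJ)/def2-SVP in the gas phase.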